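What sits on the reacting atoms? The reaction as drawn is `Cl[C:1](=[CH2:6])[CH:7]=[O:3].CCO[CH:5]=[C:4](C)C>>CCO[C@H:5]1[O:3][CH:7]=[C:1](Cl)[CH2:6][C:4]1(C)C`. On the left, C1 carries a chlorine atom and is double-bonded to the methylene end C6. Its other neighbour, C7, bears one hydrogen and a double bond to O3. In the second molecule an ethoxy group stands on C5, and two methyl groups stand on C4.

Which bonds change? C6-C4 and O3-C5 form, and a ring closes that holds C1 with its chlorine, C4 with its methyl groups and C5 with its ethoxy group. C1-C7 rises to a double bond, while C6-C1, C7-O3 and C4-C5 each drop to a single bond.

As drawn, from left to right, this step is a hetero-Diels-Alder reaction of a heterodiene with an alkene.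

What shape does the saddle point have? It is exo, with ethoxy as the reference group, and its reacting atoms form a ring of six atoms.

How high is the barrier at that saddle point? The setting, unless another is named: electronic energy, ωB97M-V/def2-TZVP//B3LYP-D3(BJ)/def2-SVP, the gas phase, with a barrier measured from the separated molecules. In the calculation, the step has a barrier of 14.9 kcal/mol above the separated molecules, in electronic energy at ωB97M-V/def2-TZVP//B3LYP-D3(BJ)/def2-SVP in the gas phase.

Does that number stay put when the geometries stay and the level of theory changes? The barrier in electronic energy above the separated molecules in the gas phase, always with the saddle point and the minima on both sides as optimised at B3LYP-D3(BJ)/def2-SVP, comes to 7.9 kcal/mol at B3LYP-D3(BJ)/def2-SVP, 6.2 kcal/mol at PBE0-D3(BJ)/def2-SVP, 11.5 kcal/mol at ωB97X-D/def2-SVP, 15.2 kcal/mol at ωB97X-D/def2-TZVP and 14.9 kcal/mol at ωB97M-V/def2-TZVP.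

What does each of these levels do to the value from the level that produced the geometries? First, set against B3LYP-D3(BJ)/def2-SVP, PBE0-D3(BJ)/def2-SVP//B3LYP-D3(BJ)/def2-SVP lowers the barrier, counted from the separated molecules, by 1.7 kcal/mol; both barriers are in electronic energy in the gas phase. Next, set against B3LYP-D3(BJ)/def2-SVP, ωB97X-D/def2-SVP//B3LYP-D3(BJ)/def2-SVP raises the barrier, counted from the separated molecules, by 3.6 kcal/mol; both barriers are in electronic energy in the gas phase. Last of these, set against B3LYP-D3(BJ)/def2-SVP, ωB97X-D/def2-TZVP//B3LYP-D3(BJ)/def2-SVP raises the barrier, counted from the separated molecules, by 7.3 kcal/mol; both barriers are in electronic energy in the gas phase.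

Does a continuum around the molecules move the barrier? For one solvent, going from the gas phase to a conductor-like polarizable continuum model of acetonitrile at B3LYP-D3(BJ)/def2-SVP, in electronic energy, moves the barrier, counted from the separated molecules, by 0.3 kcal/mol: the two values count as about the same, and going from the gas phase to the SMD (solvation model based on density) continuum model of acetonitrile at B3LYP-D3(BJ)/def2-SVP, in electronic energy, moves the barrier, counted from the separated molecules, by 0.4 kcal/mol: the two values count as about the same. For the other, going from the gas phase to a conductor-like polarizable continuum model of toluene at B3LYP-D3(BJ)/def2-SVP, in electronic energy, moves the barrier, counted from the separated molecules, by 0.1 kcal/mol: the two values count as about the same, and going from the gas phase to the SMD (solvation model based on density) continuum model of toluene at B3LYP-D3(BJ)/def2-SVP, in electronic energy, moves the barrier, counted from the separated molecules, by 0.3 kcal/mol: the two values count as about the same.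

Where does the step lead, once the ring has closed? The step has a reaction energy that comes to -28.2 kcal/mol between the minima at the two ends of the path, in electronic energy at B3LYP-D3(BJ)/def2-SVP in the gas phase. The path closes with a reaction energy that comes to -32.4 kcal/mol between the minima at the two ends of the path, in electronic energy at ωB97M-V/def2-TZVP//B3LYP-D3(BJ)/def2-SVP in the gas phase.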